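`Cl/[CH:3]=[CH:9]/[CH:2]=[CH2:6].C[C:7](C)=[CH:1]C=O`

Notes to self on one diene and four groups. The position that varies is the group on C3 of the diene, and four groups are tried there: chloro, bromo, nitro and fluoro. The other reactant stays the same throughout. Here is the chloro reaction as drawn, with labels on the reacting atoms: `Cl/[CH:3]=[CH:9]/[CH:2]=[CH2:6].C[C:7](C)=[CH:1]C=O>>C[C:7]1(C)[C@@H:3](Cl)[CH:9]=[CH:2][CH2:6][C@@H:1]1C=O`. The other three dienes are `C=C/C=C/Br` for bromo, `C=C/C=C/[N+](=O)[O-]` for nitro and `C=C/C=C/F` for fluoro, and each of them meets the same `CC(C)=CC=O`.

First, what all four share, read straight off the drawing. The diene chain runs C3, C9, C2, C6, and the double bond of the other reactant is C1-C7. Two bonds form: C6-C1 and C3-C7. The reacting atoms make a ring of six atoms. C9-C3, C6-C2 and C1-C7 each drop to a single bond, and C2-C9 rises to a double bond. In the drawn product, C7 carries its two methyl groups and stands between C3 and C1 in the ring. C1 keeps the formyl group, and C3 keeps the varied group.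

Now, where the difference sits. The varied group stands directly on C3, one of the two diene ends that take a new bond, and the carbon C3 bonds to is C7, the one with the two methyl groups. The other diene end, C6, is a plain methylene, three bonds along the chain from C3, and it bonds to C1.

By what is drawn, the members fall into two sets. Chloro, bromo and fluoro each put a single halogen atom on C3, and the element is what changes between them. Nitro puts a nitrogen on C3, with a formal plus charge on that nitrogen and a formal minus charge on one of its two oxygens. The ring size and the atoms that take the new bonds stay the same across both sets.

What is open: how high is the barrier with each group? And what else changes from member to member alongside it: the reaction energy, the length of each forming bond, how far each bond has come at the transition state?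

Conventions before any energy: unless something else is named, barriers are counted from the separated molecules and given in electronic energy, in the gas phase, at ωB97M-V/def2-TZVP//B3LYP-D3(BJ)/def2-SVP.

Start with the chloro and bromo pair: the barrier in electronic energy above the separated molecules at ωB97M-V/def2-TZVP//B3LYP-D3(BJ)/def2-SVP in the gas phase for the chloro member, 21.5 kcal/mol, and that for the bromo member, 21.6 kcal/mol, are about the same. Next comes the nitro and fluoro pair: the barrier in electronic energy above the separated molecules at ωB97M-V/def2-TZVP//B3LYP-D3(BJ)/def2-SVP in the gas phase for the nitro member, 20.0 kcal/mol, and that for the fluoro member, 20.9 kcal/mol, are about the same. Across all four, the calculation finds a range of 1.6 kcal/mol between the lowest and the highest value of the barrier in electronic energy above the separated molecules at ωB97M-V/def2-TZVP//B3LYP-D3(BJ)/def2-SVP in the gas phase in the series.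

One quantity at a time now. What does the overall reaction energy do from group to group? In rising order of the reaction energy in electronic energy between the separate, relaxed molecules of the two sides at ωB97M-V/def2-TZVP//B3LYP-D3(BJ)/def2-SVP in the gas phase: the bromo member, -44.5 kcal/mol, and the fluoro member, -44.4 kcal/mol, and the chloro member, -43.6 kcal/mol, and the nitro member, -43.5 kcal/mol, about the same.

Then the geometry at the saddle point, one forming bond at a time. Does the group on C3 touch only the bond at its own carbon, or also the bond at the opposite end of the diene? Take the methylene end first, and then the end that bears the group. For the bond at the methylene end, in rising order of the length of C6-C1 at the transition state: the nitro member, 2.18 Å; the bromo member, 2.25 Å, and the chloro member, 2.26 Å, about the same; the fluoro member, 2.34 Å. For the bond at the carbon bearing the group, in rising order of the length of C3-C7 at the transition state: the fluoro member, 2.16 Å; the chloro member, 2.24 Å, and the bromo member, 2.25 Å, about the same; the nitro member, 2.34 Å.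

Lengths are one measure of the saddle point, and the change in bond order is another. For these notes, by bond order is meant the Wiberg bond order in the IAO basis, at B3LYP-D3(BJ)/def2-SVP. On the overall position along the path, the transition state is early in all four members. How do the two forming bonds compare inside each member? Chloro and bromo go side by side: C3-C7 and C6-C1 are about equally far along at the transition state of the chloro member, and C3-C7 and C6-C1 are about equally far along at the transition state of the bromo member. In percentages for chloro, C6-C1 has made 35% of its change in bond order at the transition state of the chloro member, and C3-C7 has made 37% of its change in bond order. For bromo, C6-C1 has made 35% of its change in bond order at the transition state of the bromo member, and C3-C7 has made 37% of its change in bond order. With the nitro group on C3, C6-C1 has made 39% of its change in bond order at the transition state of the nitro member, and C3-C7 has made 32% of its change in bond order. With the fluoro group on C3, C6-C1 has made 32% of its change in bond order at the transition state of the fluoro member, and C3-C7 has made 40% of its change in bond order.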